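Which bonds have to be made and which have to be broken, atom by atom, in `Fc1c(F)c(F)c([S@:2]([S:9][CH3:3])=[O:6])c(F)c1F>>[CH2:3]=[S:9].Fc1c(F)c(F)c([S:2][OH:6])c(F)c1F`? As drawn, from left to right, this step is a syn elimination of a thiosulfinate over five centres, giving a thiocarbonyl compound and a sulfenic acid.

Take the bond that has to be made: H3-O6 forms. And the bonds that have to go? H3-C3 breaks, and S9-S2 breaks. H3 passes from C3 to O6, and the cleavage of S9-S2 splits the one starting molecule into two product molecules.

What sits at the reacting atoms? In the reactant `[CH3:3][S:9][S@:2](=[O:6])c1c(F)c(F)c(F)c(F)c1F`, S2 is bonded to O6, to S9 and to a carbon of a six-membered ring, whose other five carbons each bear a fluorine. You will also see that S2 is drawn as a stereocentre. S9 links S2 to C3, and C3 is a methyl carbon carrying H3 and two further hydrogens.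

What do you get from these atoms? In the thiocarbonyl compound `[CH2:3]=[S:9]`, C3-S9 rises to a double bond, and C3 is now a methylene end. In the sulfenic acid `[OH:6][S:2]c1c(F)c(F)c(F)c(F)c1F`, S2-O6 drops to a single bond. O6 carries the former H3 there, and S2 has two neighbours, O6 and the ring carbon.

Where do the reacting atoms stand at the saddle point? C3, H3, O6, S2 and S9 form a ring of five atoms.

The barriers told here are electronic energies, all at B3LYP-D3(BJ)/def2-SVP; a barrier is counted from the reactant at its lowest located minimum; a solvent model enters by single points alone, on the geometries optimised in the gas phase. This step's barrier is 17.1 kcal/mol in a conductor-like polarizable continuum model of acetonitrile and 16.7 kcal/mol in the SMD (solvation model based on density) continuum model of acetonitrile; that makes a shift of -0.4 kcal/mol. Across the 89 steps counted in this class, the median shift of the barrier is -0.5 kcal/mol; eight of ten lie between -0.7 kcal/mol and -0.3 kcal/mol; this step belongs to those counted and lies within that span. With a further step of the class in view, its barrier in the conductor-like model of acetonitrile less 0.5 kcal/mol stands for the one in the SMD model of acetonitrile; the margin that goes with the estimate is 0.2 kcal/mol, the farthest that the span runs from its median; such a margin leaves each model's own error aside. Taking this step as the case, 17.1 kcal/mol less 0.5 kcal/mol is 16.6 kcal/mol; computed in the SMD model of acetonitrile, the barrier is 16.7 kcal/mol; the two lie 0.1 kcal/mol apart, inside the margin; without the 0.5 kcal/mol of the rule the gap is 0.4 kcal/mol. The def2-SVP basis is too small for the bonds of oxidised sulfur. On the same geometries the more reliable ωB97M-V/def2-TZVP puts this step's gas-phase barrier 10.4 kcal/mol higher than B3LYP-D3(BJ)/def2-SVP does.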